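`COC(=O)[N-:1]/[N+:2](C)=[N:6]/C.C[Se][CH:5]=[CH2:9]>>COC(=O)[N:1]1[N:2](C)[N:6](C)[C@@H:5]([Se]C)[CH2:9]1`

`COC(=O)[N-:1]/[N+:2](C)=[N:6]/C.COC(=O)[CH:5]=[CH2:9]>>COC(=O)[N:1]1[N:2](C)[N:6](C)[C@H:5](C(=O)OC)[CH2:9]1`

Taken from left to right as drawn, each of the two reactions is a 1,3-dipolar cycloaddition of an azimine to an alkene.

Both reactions use the same azimine on the left-hand side: a chain of three nitrogens, N1, N2 and N6, with a negative charge on N1, a positive charge on N2 and a double bond between N2 and N6. N1 carries a methoxycarbonyl group, and N2 and N6 carry one methyl group each. Beside the azimine stands an alkene with a double bond between C5 and C9. C9 is a plain methylene end, and C5 carries one hydrogen and the group that differs. In the methylseleno member that group is methylseleno, joined to C5 through selenium. In the methoxycarbonyl member it is methoxycarbonyl, joined to C5 through its carbonyl carbon.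

The right-hand side of each reaction is one molecule, a five-membered ring of N1, N2, N6, C5 and C9 with no formal charges. Two bonds form: N6-C5 and N1-C9. N6-N2 drops to a single bond, and C5-C9 drops to a single bond.

The changed group sits directly on C5 on each side, an atom whose bonds change: on the left-hand side on an alkene carbon, on the right-hand side on the ring carbon bonded to N6 and C9. The right-hand side of the methoxycarbonyl member carries two methoxycarbonyl groups, one on N1 and one on C5.

A reaction energy is, for both members, the difference between the separate, relaxed molecules of the two sides, left-hand side subtracted from right-hand side; only the kind of energy changes; level and medium stay B3LYP-D3(BJ)/def2-SVP and the gas phase; reactants and products keep the structures optimised at B3LYP-D3(BJ)/def2-SVP, where their harmonic frequencies are computed as well; reaction energies are ranked with their signs, the more negative being the lower, and not ranked at 1.0 kcal/mol or less apart; the zero-point-corrected energy of a molecule is its electronic energy together with what its harmonic vibrations hold at absolute zero.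

The reaction energies in electronic energy are -45.3 kcal/mol (the methylseleno member) and -40.7 kcal/mol (the methoxycarbonyl member): the methylseleno member is lower in reaction energy by 4.6 kcal/mol.

For the reaction energy in the zero-point-corrected energy the calculation returns -41.0 kcal/mol for the methylseleno member and -36.5 kcal/mol for the methoxycarbonyl member; the two differ by 4.5 kcal/mol, with the methylseleno member the lower.

The difference, the methoxycarbonyl member's reaction energy less the methylseleno member's, is what a formal exchange would cost or give: the methoxycarbonyl member's reaction forwards together with the methylseleno member's backwards.

Between electronic energy and the zero-point-corrected energy the shifts in reaction energy are +4.3 kcal/mol for the methylseleno member, +4.2 kcal/mol for the methoxycarbonyl member; the difference was +4.6 kcal/mol and becomes +4.5 kcal/mol: a change of 0.1 kcal/mol.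

For this class the count runs over 300 pairs, which draw on 222 reactions: one reaction energy shifts by 4.7 kcal/mol and a pair's difference by 0.2 kcal/mol (median sizes); in eight pairs out of ten the difference changes by 0.4 kcal/mol at most; 235 pairs can be ranked in electronic energy, and in the zero-point-corrected energy the ranking is unchanged in 228, reversed in none and lost, as too close, in 7; this pair is one of the pairs counted for the class.

Given a further pair from this class, take the difference in the zero-point-corrected energy to be its value in electronic energy: within 0.4 kcal/mol of that value eight times out of ten; the ranking is kept in 228 of 235 ranked pairs; one reaction energy alone shifts by 4.7 kcal/mol in the median, at least double the 0.2 kcal/mol of a difference; agreement between the two settings is counted; the accuracy of the harmonic treatment is a separate matter.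

Carried over unchanged, this pair's difference would be off by 0.1 kcal/mol, within the 0.4 kcal/mol allowed; in electronic energy as in the zero-point-corrected energy, the lower reaction energy belongs to the methylseleno member.

How often such an estimate holds was counted on some computed cases of the class; for further cases it may hold less often.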